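Which end of this three-atom molecule bonds to which carbon of the alkene, and how high is the barrier each way?

Start with the drawings and look at what sits on the reacting atoms. One molecule is `FC(F)(F)[C:3]#[N+:1][S-:8]`. Its trifluoromethyl group stands on C3, C3 is bonded to N1, and N1 is bonded to the terminal S8; as drawn, N1 has the formal positive charge and S8 the formal negative one. The other molecule is `C[C:2](C)=[CH:9]CC#N`. Here C2 bears two methyl groups, C9 bears one hydrogen and a cyanomethyl arm, and a double bond joins C2 to C9.

The ends that react are C3 and S8 on one molecule, C2 and C9 on the other. That leaves two ways to pair them. The methyl-bearing carbon at carbon path is `FC(F)(F)[C:3]#[N+:1][S-:8].C[C:2](C)=[CH:9]CC#N>>C[C:2]1(C)[C:3](C(F)(F)F)=[N:1][S:8][C@H:9]1CC#N`. On it, C3-C2 forms and S8-C9 forms. The methyl-bearing carbon at sulfur path is `FC(F)(F)[C:3]#[N+:1][S-:8].C[C:2](C)=[CH:9]CC#N>>C[C:2]1(C)[S:8][N:1]=[C:3](C(F)(F)F)[C@@H:9]1CC#N`. On it, C3-C9 forms and S8-C2 forms. On both paths C2-C9 drops to a single bond and C3-N1 drops to a double bond. Each product as drawn holds a five-membered ring of three carbons, one nitrogen and one sulfur.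

Before any numbers, take a blind forecast made from the structures alone. The forecaster reasoned that the trifluoromethyl group would make the three-atom molecule strongly electron-poor. It reasoned that the reaction would then turn on the empty orbital of that molecule and the filled orbital of the alkene. The forecaster assumed that the empty orbital would be concentrated on C3 and that the filled orbital would be concentrated on C9. A bond between those two sites should give the better stabilised transition state. The forecaster argued that the two methyl groups on C2 would be accommodated with less demand by the long bonds of sulfur than by a short bond to C3. The forecaster expected that the methyl-bearing carbon at sulfur path would have the lower barrier.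

The level is ωB97M-V/def2-TZVP//B3LYP-D3(BJ)/def2-SVP in the gas phase and the energies are given in electronic energy, unless something else is named; a barrier is counted from the separated molecules. The blind forecast that the methyl-bearing carbon at sulfur path would have the lower barrier does not hold: the barrier in electronic energy above the separated molecules at ωB97M-V/def2-TZVP//B3LYP-D3(BJ)/def2-SVP in the gas phase on the methyl-bearing carbon at carbon path, 7.6 kcal/mol, and that on the methyl-bearing carbon at sulfur path, 7.0 kcal/mol, are about the same.

Set side by side, the barrier in electronic energy above the separated molecules at ωB97M-V/def2-TZVP//B3LYP-D3(BJ)/def2-SVP in the gas phase of the methyl-bearing carbon at sulfur path and that of the methyl-bearing carbon at carbon path lie 0.6 kcal/mol apart, which counts as about the same. With a gap of that size, the methyl-bearing carbon at sulfur path and the methyl-bearing carbon at carbon path lie too close to name a winner.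

So what can we still learn from the saddle points? A word on terms comes next: by bond order is meant the Wiberg bond order in the IAO basis, by charge the IAO charge, at B3LYP-D3(BJ)/def2-SVP. As for where the saddle points stand along the way, the transition state is early in both paths. The two paths are about the same in the mean share of their change in bond order that the two forming bonds have made and the charge on C3, all at the transition state.

What sets them apart, then? Begin with the balance between the two forming bonds: the synchronicity at the transition state of the methyl-bearing carbon at carbon path, 0.94, is larger than that at the transition state of the methyl-bearing carbon at sulfur path, 0.87.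

Now look at the sulfur atom, which ends up bonded to a different alkene carbon on each path. The charge on S8 at the transition state of the methyl-bearing carbon at sulfur path, 0.05 e, is more negative than that at the transition state of the methyl-bearing carbon at carbon path, 0.08 e. Then come the alkene carbons, taking C2 and then C9 each time. They carry 0.03 e on C2 at the transition state of the methyl-bearing carbon at carbon path and -0.13 e on C9. The same two atoms carry 0.07 e on C2 at the transition state of the methyl-bearing carbon at sulfur path and -0.17 e on C9.

Now the products. The reaction energy in electronic energy between the separate, relaxed molecules of the two sides at ωB97M-V/def2-TZVP//B3LYP-D3(BJ)/def2-SVP in the gas phase on the methyl-bearing carbon at carbon path, -61.0 kcal/mol, and that on the methyl-bearing carbon at sulfur path, -61.5 kcal/mol, are about the same. A last pair of numbers belongs here: the barrier in electronic energy above the separated molecules at B3LYP-D3(BJ)/def2-SVP in the gas phase on the methyl-bearing carbon at carbon path, 2.2 kcal/mol, is higher than that on the methyl-bearing carbon at sulfur path, 1.0 kcal/mol.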